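The question: how high is the barrier of the step below, and which number belongs to each kind of energy?

In `Fc1ccc([NH2+:5][BH3-:6])cc1.C1CC1[N:1]=[CH2:7]>>Fc1ccc([NH:5][BH2:6])cc1.C1CC1[NH:1][CH3:7]`, N5 carries the fluorophenyl ring, H5 and a formal positive charge, and it is bonded to B6, which carries H6 and a formal negative charge. On the other partner, N1 carries the cyclopropyl group and is double-bonded to C7, a methylene end. The bonds H5-N1 and H6-C7 form, the bonds H5-N5 and B6-H6 break, and C7-N1 drops to a single bond. The step drawn here, read from left to right, is a transfer of two hydrogens from an amine borane to an imine.

From the structures one would expect a well matched polarity, with a hydridic H6 on boron and an acidic H5 on the charged nitrogen meeting an electrophilic C7 and a basic N1. The forecaster argued that the fluorophenyl group should make H5 more acidic. The forecaster thought that the cyclopropyl group should raise the basicity of N1 slightly. The forecaster reasoned that the unsubstituted C7 should leave hydride attack open. The forecaster judged that trading a boron-hydrogen bond and a carbon-nitrogen pi bond for a carbon-hydrogen bond and a boron-nitrogen pi bond should be clearly downhill.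

For the numbers that follow, unless the sentence names something else, read every energy as electronic energy at ωB97M-V/def2-TZVP on geometries from B3LYP-D3(BJ)/def2-SVP in the gas phase and every barrier as measured from the separated molecules. The calculation finds a barrier of 10.7 kcal/mol in electronic energy above the separated molecules at ωB97M-V/def2-TZVP//B3LYP-D3(BJ)/def2-SVP in the gas phase. The blind forecast of 15.0 kcal/mol for the barrier in electronic energy above the separated molecules at ωB97M-V/def2-TZVP//B3LYP-D3(BJ)/def2-SVP in the gas phase lies 4.3 kcal/mol over the calculated value.

The first correction is zero-point energy, and the step then shows a barrier of 8.9 kcal/mol in electronic energy with zero-point energy above the separated molecules at ωB97M-V/def2-TZVP//B3LYP-D3(BJ)/def2-SVP in the gas phase. The enthalpy comes next, with a barrier of 8.3 kcal/mol in enthalpy above the separated molecules at ωB97M-V/def2-TZVP//B3LYP-D3(BJ)/def2-SVP in the gas phase. Going from electronic energy to enthalpy at B3LYP-D3(BJ)/def2-SVP in the gas phase lowers the barrier, counted from the separated molecules, by 2.4 kcal/mol.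

Free energy is the next kind. Going from electronic energy to free energy (harmonic, 1 atm) at B3LYP-D3(BJ)/def2-SVP in the gas phase raises the barrier, counted from the separated molecules, by 11.2 kcal/mol. The harmonic treatment yields a barrier of 21.9 kcal/mol in free energy (harmonic, 1 atm) above the separated molecules at ωB97M-V/def2-TZVP//B3LYP-D3(BJ)/def2-SVP in the gas phase.

The treatment of low modes after Grimme places each vibration's entropy between that of a harmonic oscillator and that of a free rotor, closer to the rotor the softer the vibration, while zero-point energy and enthalpy stay harmonic. With that treatment the step has a barrier of 22.7 kcal/mol in free energy (low modes after Grimme, 1 atm) above the separated molecules at ωB97M-V/def2-TZVP//B3LYP-D3(BJ)/def2-SVP in the gas phase.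

The standard state remains. On the molar standard state the harmonic treatment gives a barrier of 20.1 kcal/mol in free energy (harmonic, 1 M) above the separated molecules at ωB97M-V/def2-TZVP//B3LYP-D3(BJ)/def2-SVP in the gas phase. The treatment of low modes after Grimme yields a barrier of 20.8 kcal/mol in free energy (low modes after Grimme, 1 M) above the separated molecules at ωB97M-V/def2-TZVP//B3LYP-D3(BJ)/def2-SVP in the gas phase.

Now to where the step leads. The path has a reaction energy that comes to -25.6 kcal/mol in electronic energy between the minima at the two ends of the path at B3LYP-D3(BJ)/def2-SVP in the gas phase. The step shows a reaction energy that comes to -26.6 kcal/mol in electronic energy between the minima at the two ends of the path at ωB97M-V/def2-TZVP//B3LYP-D3(BJ)/def2-SVP in the gas phase. The two sides have a reaction energy that comes to -33.0 kcal/mol in electronic energy between the separate, relaxed molecules of the two sides at ωB97M-V/def2-TZVP//B3LYP-D3(BJ)/def2-SVP in the gas phase. The blind forecast of -25.0 kcal/mol for the reaction energy in electronic energy between the separate, relaxed molecules of the two sides at ωB97M-V/def2-TZVP//B3LYP-D3(BJ)/def2-SVP in the gas phase lies 8.0 kcal/mol over the calculated value.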